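Here is today's case, and I want you to read it closely: `C1CN(CCC1)C(N(c1ccc[c:7](n1)[F:5])CCN1CCN(c2c(OC)cccc2)CC1)=O.c1cccc(c1)[S-:8]>>c1(n[c:7]([S:8]c2ccccc2)ccc1)N(C(N1CCCCC1)=O)CCN1CCN(c2ccccc2OC)CC1.[F-:5]`. As drawn, the step is an attack of an anionic nucleophile at a halogen-bearing aromatic carbon.

What was the forecaster's first thought on seeing these structures? The forecaster reasoned that the ring nitrogen next to C7 could carry the charge that builds up on addition. It thought that the strongly electronegative fluorine would make C7 electrophilic. The forecaster judged the thiophenolate to be a stabilised anion and only a moderate nucleophile. It argued that fluoride would be a very poor leaving group in the gas phase. The forecaster pictured a fairly late transition state that would look like the addition adduct.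

What would you then guess for the two bonds? C7-S8 should be largely formed and should remain clearly longer than in the product. The forecaster expected C7-F5 to be stretched well beyond its normal length, with charge flowing onto fluorine.

And the energy? The forecaster reasoned that the anion would bind to the large polar substrate through ion-dipole contacts. That binding should offset much of the intrinsic electronic barrier. The transition state should therefore lie only slightly above the separated species in electronic energy. Joining two species into one should then add a free energy penalty on top.

Now you can set all of this beside the calculation. A neural network potential named OrbMol v2 produced geometries and energies. Gas-phase free energy (298 K and 1 atm, low modes after Grimme) is meant, measured from the separated molecules.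

The two sides as drawn come with a 26.5 kcal/mol reaction energy between the isolated, relaxed molecules of both sides. How high is the saddle point? The calculation finds a barrier that comes to 19.5 kcal/mol. The blind forecast of 22.0 kcal/mol for the barrier proved 2.5 kcal/mol too high. The barrier is that of a single initial conformer.

Next, the geometry, and you need one convention for it: GFN2-xTB gave the Wiberg bond orders and the charges. Turn to C7-S8, the bond that forms. In the product you find C7-S8 measuring 1.77 Å at the end of the path, and the saddle point has C7-S8 of length 1.81 Å at the saddle. The guess of 1.95 Å for C7-S8 proved 0.14 Å too long. The same optimised structure carries a C7-S8 bond order of 0.93.

What about C7-F5, the bond that breaks? The saddle point gives it a C7-F5 bond order of 0.44. Look at the reactant, with C7-F5 at 1.35 Å at the reactant end of the path, and then at the saddle point, with C7-F5 at 1.80 Å at the transition state. The forecast of 1.65 Å for C7-F5 proved 0.15 Å too short. The potential was trained to match ωB97M-V in def2-TZVPD. To match DFT on similar steps, the energy of the saddle point was lowered by three tenths of a kcal/mol.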